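The forecaster saw no number of the calculation. It saw the structures and the bonds that change, along with the level, the medium and the question asked. The reaction as drawn is `C[N+:3](=[CH2:8])[N-:6]C(=O)C(F)(F)F.CS(=O)(=O)[C:9](C)=[CH2:1]>>CS(=O)(=O)[C@@:9]1(C)[CH2:8][N:3](C)[N:6](C(=O)C(F)(F)F)[CH2:1]1`. As drawn, from left to right, this step is a 1,3-dipolar cycloaddition of an azomethine imine to an alkene. Partner A is `[CH2:8]=[N+:3](C)[N-:6]C(=O)C(F)(F)F`, which bears N3, N6 and C8, and partner B is `[CH2:1]=[C:9](C)S(C)(=O)=O`, which bears C1 and C9.

N3 carries a formal positive charge and a methyl group, and it is doubly bonded to C8. It is singly bonded to N6, which carries a formal negative charge and the trifluoroacetyl group. C9 carries a methyl group and a methylsulfonyl group, and it is doubly bonded to C1, a methylene end. Two bonds form, C8-C9 and N6-C1. As drawn, C8-N3 drops to a single bond and C9-C1 drops to a single bond. The product holds a five-membered ring with its two nitrogens adjacent.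

The forecaster reasoned that the methylsulfonyl group should draw electrons away from the alkene and leave C1 as the electrophilic end. It reasoned that the trifluoroacetyl group should spread the charge of N6 and temper its nucleophilicity. The forecaster expected the main interaction to run from the filled orbital of the dipole at N6 to the empty orbital of the alkene at C1. N6-C1 should therefore be the more advanced bond at the transition state. The forecaster thought that C8-C9 should stay the longer bond because C8 must approach a fully substituted carbon. The methyl and methylsulfonyl groups on C9 should raise the cost of bringing C8 in. The trifluoroacetyl group should lower the reactivity of the dipole, while activation by the sulfonyl group should keep the cost in check. The forecaster guessed one value for the barrier above the complex of the two partners and one length for each forming bond. The forecaster judged the transition state to be central because the forming bonds should still be long and the alkene carbons should still be close to flat.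

The calculation locates a saddle point with a single imaginary frequency of 315i cm-1. Of the stretching of the two forming bonds in the imaginary mode, C8-C9 makes up 72%. The optimised structure shows C8-C9 measuring 2.27 Å at the transition state. The forecast of 2.40 Å for C8-C9 was 0.13 Å too long, which counts as a hit. At the nitrogen end the structure shows N6-C1 measuring 2.12 Å. The forecast of 2.15 Å for N6-C1 was 0.03 Å too long, which counts as a hit. The finished ring has C8-C9 measuring 1.56 Å at the product end of the path and N6-C1 measuring 1.47 Å.

The bond orders are of Wiberg's kind, in the IAO basis and the charges are IAO charges, at B3LYP-D3(BJ)/def2-SVP. The new bonds carry a bond order of 0.34 for C8-C9 at the transition state and a bond order of 0.37 for N6-C1. The two bonds of the drawn double-bond positions carry a bond order of 1.42 for C8-N3 and a bond order of 1.48 for C9-C1. The path has a single stage, and along the path N6-C1 and C8-C9 change together. In terms of progress, C8-C9 has covered 35% of the way to its product bond order at the transition state, and N6-C1 has covered 38% of the way to its product bond order. On average the two forming bonds stand at 36% of their change in bond order. For the position of the saddle point on the path, the blind forecast that the transition state would be central does not hold: the saddle point is early. The charges at N6 run from a charge of -0.39 e on N6 at the reactant end of the path to a charge of -0.26 e on N6 at the transition state. Those at C9 run from a charge of -0.21 e on C9 at the reactant end of the path to a charge of -0.28 e on C9 at the transition state.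

The energies come next. Unless the sentence names something else, read every energy as enthalpy at ωB97M-V/def2-TZVP on geometries from B3LYP-D3(BJ)/def2-SVP in the gas phase and every barrier as measured from the complex of the two partners. The path computed for this step runs through the exo saddle point, though the endo one is lower in energy. Among the frontier orbitals, the gap from the HOMO of partner B to the LUMO of partner A at B3LYP-D3(BJ)/def2-SVP, 5.4 eV, is smaller than the gap from the HOMO of partner A to the LUMO of partner B at B3LYP-D3(BJ)/def2-SVP, 5.8 eV. Judged by these gaps alone, the forecast that the main interaction would run from the dipole to the alkene does not hold at this level. Turning to the cost of reshaping the partners, the electronic distortion energy of partner A at B3LYP-D3(BJ)/def2-SVP in the gas phase, 13.7 kcal/mol, is larger than that of partner B, 10.4 kcal/mol. Against that cost stands an electronic interaction energy of -24.9 kcal/mol between the two distorted partners at the transition state at B3LYP-D3(BJ)/def2-SVP in the gas phase. The step as a whole has a -30.9 kcal/mol reaction energy at ωB97M-V/def2-TZVP//B3LYP-D3(BJ)/def2-SVP in the gas phase, in enthalpy, between the minima at the two ends of the path. The climb to the transition state comes out as a barrier of 15.2 kcal/mol at ωB97M-V/def2-TZVP//B3LYP-D3(BJ)/def2-SVP in the gas phase, in enthalpy, above the complex of the two partners. The blind forecast of 18.0 kcal/mol for the barrier in enthalpy above the complex of the two partners at ωB97M-V/def2-TZVP//B3LYP-D3(BJ)/def2-SVP in the gas phase was 2.8 kcal/mol too high.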